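How high is the barrier of this step, when one saddle point can be quoted as several different numbers?

Start with the drawing, `C/[N+:6]([O-:9])=[CH:1]/c1ccccc1F.CC(=O)[C:2]#[CH:5]>>CC(=O)[C:2]1=[CH:5][C@H:1](c2ccccc2F)[N:6](C)[O:9]1`. C1 carries the fluorophenyl ring and one hydrogen, and it is double-bonded to N6. N6 carries a methyl group and O9. In the alkyne, C2 carries the acetyl group and C5 carries the terminal hydrogen. Two bonds form, C1-C5 and O9-C2, while C1-N6 drops to a single bond and C2-C5 drops to a double bond. The product holds a ring of five atoms.

The step drawn here, read from left to right, is a 1,3-dipolar cycloaddition of a nitrone to an alkyne.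

The forecaster reasoned that the ketone on C2 would bring the frontier orbitals of the partners closer and lower the barrier. It reasoned that joining O9 to C2 would be the less natural pairing, so some of that benefit should be lost. The forecaster expected a slight extra cost from the conjugation of the fluorophenyl ring, which would be lost at a tetrahedral C1. The forecaster reasoned that the balance of these effects would fix the barrier. The forecaster expected the reaction to release energy because a triple bond and the nitrone would give way to two sigma bonds and a conjugated double bond.

Now to the calculation. What follows is electronic energy at ωB97M-V/def2-TZVP on geometries from B3LYP-D3(BJ)/def2-SVP in the gas phase, with each barrier counted from the separated molecules, wherever nothing else is named. The answer to your question starts from a barrier that comes to 10.8 kcal/mol above the separated molecules, in electronic energy at ωB97M-V/def2-TZVP//B3LYP-D3(BJ)/def2-SVP in the gas phase. Concerning this climb, the blind forecast of 15.0 kcal/mol for the barrier in electronic energy above the separated molecules at ωB97M-V/def2-TZVP//B3LYP-D3(BJ)/def2-SVP in the gas phase proved 4.2 kcal/mol too high.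

Next along the line of energies comes a barrier that comes to 11.5 kcal/mol above the separated molecules, in electronic energy with zero-point energy at ωB97M-V/def2-TZVP//B3LYP-D3(BJ)/def2-SVP in the gas phase. The enthalpy of activation is the heat that must be supplied at constant pressure to bring the separated molecules to the saddle point. Here the calculation has a barrier that comes to 11.2 kcal/mol above the separated molecules, in enthalpy at ωB97M-V/def2-TZVP//B3LYP-D3(BJ)/def2-SVP in the gas phase. Free energy opens with a barrier that comes to 23.8 kcal/mol above the separated molecules, in free energy (harmonic, 1 atm) at ωB97M-V/def2-TZVP//B3LYP-D3(BJ)/def2-SVP in the gas phase. The low modes handled after Grimme give a barrier that comes to 25.1 kcal/mol above the separated molecules, in free energy (low modes after Grimme, 1 atm) at ωB97M-V/def2-TZVP//B3LYP-D3(BJ)/def2-SVP in the gas phase. The standard state is the last setting, and here the harmonic treatment gives a barrier that comes to 21.9 kcal/mol above the separated molecules, in free energy (harmonic, 1 M) at ωB97M-V/def2-TZVP//B3LYP-D3(BJ)/def2-SVP in the gas phase. Its low-mode partner is a barrier that comes to 23.2 kcal/mol above the separated molecules, in free energy (low modes after Grimme, 1 M) at ωB97M-V/def2-TZVP//B3LYP-D3(BJ)/def2-SVP in the gas phase.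

Now keep the geometries and swap the method. With the saddle point and the minima on both sides kept as optimised at B3LYP-D3(BJ)/def2-SVP, the barrier in electronic energy above the separated molecules in the gas phase comes to 6.3 kcal/mol at B3LYP-D3(BJ)/def2-SVP, 10.9 kcal/mol at M06-2X/6-311+G(d,p), 12.9 kcal/mol at M06-2X/def2-TZVP, 8.7 kcal/mol at PBE0-D3(BJ)/def2-TZVP and 10.8 kcal/mol at ωB97M-V/def2-TZVP. Taking each method in turn, going from B3LYP-D3(BJ)/def2-SVP to M06-2X/6-311+G(d,p)//B3LYP-D3(BJ)/def2-SVP, in electronic energy in the gas phase, raises the barrier, counted from the separated molecules, by 4.6 kcal/mol. With the triple-zeta basis, going from B3LYP-D3(BJ)/def2-SVP to M06-2X/def2-TZVP//B3LYP-D3(BJ)/def2-SVP, in electronic energy in the gas phase, raises the barrier, counted from the separated molecules, by 6.6 kcal/mol. For the remaining functional, going from B3LYP-D3(BJ)/def2-SVP to PBE0-D3(BJ)/def2-TZVP//B3LYP-D3(BJ)/def2-SVP, in electronic energy in the gas phase, raises the barrier, counted from the separated molecules, by 2.4 kcal/mol.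

Where does the step lead? The path delivers a reaction energy of -41.7 kcal/mol between the minima at the two ends of the path, in electronic energy at ωB97M-V/def2-TZVP//B3LYP-D3(BJ)/def2-SVP in the gas phase. The geometry's own method shows a reaction energy of -36.8 kcal/mol between the minima at the two ends of the path, in electronic energy at B3LYP-D3(BJ)/def2-SVP in the gas phase. The two sides also show a reaction energy of -50.3 kcal/mol between the separate, relaxed molecules of the two sides, in electronic energy at ωB97M-V/def2-TZVP//B3LYP-D3(BJ)/def2-SVP in the gas phase. The blind forecast of -42.0 kcal/mol for the reaction energy in electronic energy between the separate, relaxed molecules of the two sides at ωB97M-V/def2-TZVP//B3LYP-D3(BJ)/def2-SVP in the gas phase proved 8.3 kcal/mol too high.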